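`O=C1CC/[N+:6](=[CH:9]\c2ccc(Br)cc2)[N-:3]1.C[CH:2]=[O:4]`

Trust the drawing and nothing beyond it. In the cyclic reactant, C9 carries a bromophenyl group and one hydrogen and is drawn double to N6, which bears the positive charge. N6 is also joined to a methylene group, and N3, which bears the negative charge, is joined to N6 and to a carbonyl carbon. The ring of that reactant has five members. In the aldehyde, C2 carries a methyl group and one hydrogen and is drawn double to O4. Written out with these labels, the reaction is `O=C1CC/[N+:6](=[CH:9]\c2ccc(Br)cc2)[N-:3]1.C[CH:2]=[O:4]>>C[C@@H:2]1[C@H:9](c2ccc(Br)cc2)[N:6]2CCC(=O)[N:3]2[O:4]1`. As drawn, from left to right, this step is a 1,3-dipolar cycloaddition of an azomethine imine to a carbonyl group. This way round is one of two ways in which these two partners could add; calculation alone does not settle which way such partners take in an experiment.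

Compare the two sides. C9-C2 forms, and N3-O4 forms. C9-N6 drops to a single bond, and C2-O4 drops to a single bond. N3 and O4 are the two heteroatoms that meet, and C9 and C2 the two carbons. The product as drawn holds two five-membered rings. The charges on N3 and N6 are gone from the drawing. The drawing says what changes and leaves the path open.

The setting, unless another is named: electronic energy, B3LYP-D3(BJ)/def2-SVP, the gas phase, with a barrier measured from the complex of the two partners. The path computed for this step runs through the endo saddle point. Bond orders are Wiberg bond orders in the IAO basis.

How far apart are C9 and C2 on the stretch, and how far N3 and O4? Once 24% of the stretch of the path in which the bonds change lies behind, the electronic energy at B3LYP-D3(BJ)/def2-SVP in the gas phase has come to 22.5 kcal/mol above the complex of the two partners; C9-C2 measures 2.33 Å (bond order 0.14), N3-O4 measures 2.32 Å (0.08).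

Where, then, does the transition state lie? 67% of the stretch of the path in which the bonds change lies before the transition state. How high is it? The calculation gives a barrier of 36.4 kcal/mol in electronic energy above the complex of the two partners at B3LYP-D3(BJ)/def2-SVP in the gas phase. Beside it stands a barrier of 35.7 kcal/mol in electronic energy above the complex of the two partners at ωB97M-V/def2-TZVP//B3LYP-D3(BJ)/def2-SVP in the gas phase.

How far have C9-C2 and N3-O4 come there? The two forming bonds have made 62% of their change in bond order at the transition state, on average: by that measure (under 40% early, over 60% late) it is late; where it lies on the way, in per cent of the stretch, is another measure. Which of the two has gone further? C9-C2 is further along than N3-O4 at the transition state. The path has a single stage.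

Do the bonds change in step, or one after the other? Along the path N3-O4 lags behind C9-C2. Where does C9-C2 pass the midpoint of its change? C9-C2 reaches half of its change at 51% of the stretch of the path in which the bonds change. And N3-O4? N3-O4 reaches half of its change at 70% of that stretch.

What do C9-C2 and N3-O4 measure near the close of the stretch? Once 98% of the stretch of the path in which the bonds change lies behind, the electronic energy at B3LYP-D3(BJ)/def2-SVP in the gas phase has come to 34.3 kcal/mol above the complex of the two partners; C9-C2 measures 1.60 Å (bond order 0.90), N3-O4 measures 1.63 Å (0.75). For the step as drawn, the calculation gives a reaction energy of 32.8 kcal/mol in electronic energy between the minima at the two ends of the path at B3LYP-D3(BJ)/def2-SVP in the gas phase. B3LYP-D3(BJ)/def2-SVP puts this step's reaction energy too high: on the same geometries ωB97M-V/def2-TZVP gives +23.8 kcal/mol.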